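Which bonds have to be made and broken in `COc1ccccc1[N:2]=[C:8]=[N:1]C.[O:6]=[CH:7][OH:9]>>COc1ccccc1[NH:2]/[C:8](=[N:1]/C)[O:6][CH:7]=[O:9]`? Two bonds form, N2-H9 and C8-O6, and one breaks, O9-H9.

The step drawn here, read from left to right, is an addition of a carboxylic acid to a carbodiimide over a ring of six, giving the O-acylisourea.

What are the two molecules? One is a carbodiimide. In it, C8 stands between N2 and N1 and holds a double bond to each. N2 bears a phenyl ring with a methoxy group on the ring carbon next to the point of attachment, and N1 bears a methyl group. The other is formic acid. Its C7 carries one hydrogen, a double bond to O6 and a single bond to O9, and O9 carries H9.

What happens on the side of the acid? H9 passes from O9 to N2. The new C8-O6 bond joins the two molecules, and O6 becomes the link between C8 and C7. O6-C7 drops to a single bond, and C7-O9 rises to a double bond.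

What becomes of the carbodiimide? N2-C8 drops to a single bond. In the product C8 is bonded to three atoms, N2, O6 and N1, and N2 is bonded to three, the ring carbon, C8 and the former H9.

The level is B3LYP-D3(BJ)/def2-SVP throughout, and the kind of energy is electronic; barriers are heights above the separated molecules; a solvent model enters by single points alone, on the geometries optimised in the gas phase. For this step the calculation gives a barrier of 2.3 kcal/mol in the gas phase and of 4.7 kcal/mol in a conductor-like polarizable continuum model of toluene, and the shift is +2.4 kcal/mol. Among the steps counted for the class, 53 in all, the barrier shifts by a median of +2.4 kcal/mol, in eight of ten steps by +1.8 kcal/mol to +2.6 kcal/mol; this step is one of the counted; it lies within that span. As for a further step of this class, the estimate of the barrier in the conductor-like model of toluene is the value in the gas phase plus 2.4 kcal/mol; the margin on that is 0.6 kcal/mol, the farthest that the span runs from its median; what the margin covers is the shift's spread among the counted steps, not a model's error. Put to this step, the rule gives 2.3 kcal/mol plus 2.4 kcal/mol, or 4.7 kcal/mol: to the tenth the barrier computed in the conductor-like model of toluene; with nothing added the gap would be 2.4 kcal/mol. With the geometries unchanged, a better level, ωB97M-V/def2-TZVP, gives this step a gas-phase barrier of 8.1 kcal/mol.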